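As a bench chemist, I start with the drawing. `C[CH2:4][C:3]1([Se@:5](C)=[O:8])CCCCC1>>C[CH:4]=[C:3]1CCCCC1.C[Se:5][OH:8]` The left side is built on a six-membered carbon ring. One ring carbon, C3, carries two groups besides the ring: a selenium atom, Se5, which holds a methyl group and the oxygen O8, and an ethyl group attached through its methylene carbon, C4. That methylene carbon bears H4, and C4 is bonded directly to C3, the carbon that holds the selenium. On the right, the ring stays intact, C3 and C4 are the two ends of an alkene, and the selenium has left with its methyl group and with O8, which now holds the former H4. Reading the two sides against each other, H4-O8 forms, H4-C4 breaks and C3-Se5 breaks, C4-C3 rises to a double bond, and Se5-O8 drops to a single bond.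

The step drawn here, read from left to right, is a selenoxide syn elimination.

How high is the climb to the saddle point, and which number should a chemist quote for it? The same saddle point can be counted from different starting points and worked out by different methods. The setting, unless another is named: electronic energy, ωB97M-V/def2-TZVP//B3LYP-D3(BJ)/def2-SVP, the gas phase, with a barrier measured from the reactant at its lowest located minimum. The calculation finds a barrier that comes to 25.0 kcal/mol in electronic energy above the reactant at its lowest located minimum at ωB97M-V/def2-TZVP//B3LYP-D3(BJ)/def2-SVP in the gas phase.

Now the starting point of the count. The path has a minimum of its own at its reactant end, and anyone quoting a barrier needs to say which zero is meant. Counted from there, the step has a barrier that comes to 23.2 kcal/mol in electronic energy above the minimum at the reactant end of the path at ωB97M-V/def2-TZVP//B3LYP-D3(BJ)/def2-SVP in the gas phase.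

Next comes the method, with the structures held as they are. On the geometries optimised at B3LYP-D3(BJ)/def2-SVP, the saddle point's and those of the minima on both sides, the barrier in electronic energy above the reactant at its lowest located minimum in the gas phase comes to 17.1 kcal/mol at B3LYP-D3(BJ)/def2-SVP, 18.0 kcal/mol at B3LYP/6-31G(d), 19.1 kcal/mol at B3LYP-D3(BJ)/6-31G(d), 19.4 kcal/mol at B3LYP-D3(BJ)/def2-TZVP and 25.0 kcal/mol at ωB97M-V/def2-TZVP. Each of the other values can then be set against the level that produced the geometries. For the first comparison, in electronic energy in the gas phase, the change from B3LYP-D3(BJ)/def2-SVP to B3LYP/6-31G(d)//B3LYP-D3(BJ)/def2-SVP moves the barrier, counted from the reactant at its lowest located minimum, by 0.9 kcal/mol: the two values count as about the same. Going on to the second, in electronic energy in the gas phase, the change from B3LYP-D3(BJ)/def2-SVP to B3LYP-D3(BJ)/6-31G(d)//B3LYP-D3(BJ)/def2-SVP raises the barrier, counted from the reactant at its lowest located minimum, by 2.0 kcal/mol. In the third, in electronic energy in the gas phase, the change from B3LYP-D3(BJ)/def2-SVP to B3LYP-D3(BJ)/def2-TZVP//B3LYP-D3(BJ)/def2-SVP raises the barrier, counted from the reactant at its lowest located minimum, by 2.3 kcal/mol.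

What does a surrounding solvent do to the count? The calculation tries two solvents, each with two continuum models. In the first case, the barrier, counted from the reactant at its lowest located minimum, rises by 2.5 kcal/mol on the way from the gas phase into a conductor-like polarizable continuum model of acetonitrile, at B3LYP-D3(BJ)/def2-SVP, in electronic energy. With the second model of that solvent, the barrier, counted from the reactant at its lowest located minimum, rises by 2.2 kcal/mol on the way from the gas phase into the SMD (solvation model based on density) continuum model of acetonitrile, at B3LYP-D3(BJ)/def2-SVP, in electronic energy. Turning to the other solvent, the barrier, counted from the reactant at its lowest located minimum, rises by 1.3 kcal/mol on the way from the gas phase into a conductor-like polarizable continuum model of toluene, at B3LYP-D3(BJ)/def2-SVP, in electronic energy. Its second model completes the set: the barrier, counted from the reactant at its lowest located minimum, moves by 0.9 kcal/mol on the way from the gas phase into the SMD (solvation model based on density) continuum model of toluene, at B3LYP-D3(BJ)/def2-SVP, in electronic energy: the two values count as about the same.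

Where does the step lead? The path shows a reaction energy of -10.9 kcal/mol in electronic energy between the minima at the two ends of the path at B3LYP-D3(BJ)/def2-SVP in the gas phase. It also shows a reaction energy of -8.2 kcal/mol in electronic energy between the minima at the two ends of the path at ωB97M-V/def2-TZVP//B3LYP-D3(BJ)/def2-SVP in the gas phase.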